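How high is the barrier of the step `[CH2:9]=[CH:3][CH:6]=[CH2:5].CC(=O)OC[CH:2]=[O:8]>>CC(=O)OC[C@@H:2]1[CH2:9][CH:3]=[CH:6][CH2:5][O:8]1`, and how does that number change with the kind of energy and the level of theory?

In the aldehyde `CC(=O)OC[CH:2]=[O:8]`, the carbonyl carbon C2 carries a hydrogen and an acetoxymethyl group, and O8 is its oxygen. The ester oxygen of that group stands on the carbon next to C2. In the diene `[CH2:9]=[CH:3][CH:6]=[CH2:5]`, the ends C9 and C5 are plain methylene groups with no substituent, and the inner carbons C3 and C6 carry only hydrogen. C9-C2 forms and C5-O8 forms, which closes the ring of the product `CC(=O)OC[C@@H:2]1[CH2:9][CH:3]=[CH:6][CH2:5][O:8]1`. C3-C6 rises to a double bond, while C9-C3, C6-C5 and C2-O8 each drop to a single bond. The step drawn here, read from left to right, is a hetero-Diels-Alder reaction of a diene with a heterodienophile. The path treated here runs through the endo transition state, where the reacting atoms form a ring of six atoms.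

The forecaster reasoned that the ester oxygen would lower the energy of the carbonyl's empty orbital by induction. It thought the diene would have to pay the cost of reaching the s-cis conformation. The forecaster expected a barrier of the size that an uncatalysed reaction of an alkyl aldehyde needs. The forecaster expected the reaction to trade two pi bonds for two new single bonds. It expected a downhill step that would release less energy than an all-carbon ring closure because a strong carbonyl pi bond would be lost.

Unless something else is named, an energy here is an electronic energy at ωB97M-V/def2-TZVP on geometries from B3LYP-D3(BJ)/def2-SVP in the gas phase and a barrier is counted from the separated molecules. The calculation finds a barrier that comes to 23.5 kcal/mol in electronic energy above the separated molecules at ωB97M-V/def2-TZVP//B3LYP-D3(BJ)/def2-SVP in the gas phase. For the height of this climb, the blind forecast of 25.0 kcal/mol for the barrier in electronic energy above the separated molecules at ωB97M-V/def2-TZVP//B3LYP-D3(BJ)/def2-SVP in the gas phase came out 1.5 kcal/mol too high, which counts as a hit.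

The kind of energy is the first thing to vary. Next comes a barrier that comes to 25.9 kcal/mol in electronic energy with zero-point energy above the separated molecules at ωB97M-V/def2-TZVP//B3LYP-D3(BJ)/def2-SVP in the gas phase. Enthalpy gives a barrier that comes to 24.9 kcal/mol in enthalpy above the separated molecules at ωB97M-V/def2-TZVP//B3LYP-D3(BJ)/def2-SVP in the gas phase. The free energy of activation is the difference in Gibbs free energy between the saddle point and the separated molecules at a given temperature and standard state. The harmonic treatment yields a barrier that comes to 37.8 kcal/mol in free energy (harmonic, 1 atm) above the separated molecules at ωB97M-V/def2-TZVP//B3LYP-D3(BJ)/def2-SVP in the gas phase. Its counterpart in the other standard state is a barrier that comes to 35.9 kcal/mol in free energy (harmonic, 1 M) above the separated molecules at ωB97M-V/def2-TZVP//B3LYP-D3(BJ)/def2-SVP in the gas phase. Treating the low modes after Grimme yields a barrier that comes to 38.9 kcal/mol in free energy (low modes after Grimme, 1 atm) above the separated molecules at ωB97M-V/def2-TZVP//B3LYP-D3(BJ)/def2-SVP in the gas phase. The same treatment in the other standard state brings a barrier that comes to 37.0 kcal/mol in free energy (low modes after Grimme, 1 M) above the separated molecules at ωB97M-V/def2-TZVP//B3LYP-D3(BJ)/def2-SVP in the gas phase.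

The level of theory is the second thing to vary. On the geometries optimised at B3LYP-D3(BJ)/def2-SVP, the saddle point's and those of the minima on both sides, the barrier in electronic energy above the separated molecules in the gas phase comes to 17.4 kcal/mol at B3LYP-D3(BJ)/def2-SVP, 21.3 kcal/mol at B3LYP-D3(BJ)/def2-TZVP, 23.1 kcal/mol at M06-2X/def2-TZVP, 20.9 kcal/mol at ωB97X-D/def2-SVP and 23.5 kcal/mol at ωB97M-V/def2-TZVP. Taken one at a time, in electronic energy in the gas phase, the change from B3LYP-D3(BJ)/def2-SVP to B3LYP-D3(BJ)/def2-TZVP//B3LYP-D3(BJ)/def2-SVP raises the barrier, counted from the separated molecules, by 3.9 kcal/mol. Likewise, in electronic energy in the gas phase, the change from B3LYP-D3(BJ)/def2-SVP to M06-2X/def2-TZVP//B3LYP-D3(BJ)/def2-SVP raises the barrier, counted from the separated molecules, by 5.7 kcal/mol. In the same way, in electronic energy in the gas phase, the change from B3LYP-D3(BJ)/def2-SVP to ωB97X-D/def2-SVP//B3LYP-D3(BJ)/def2-SVP raises the barrier, counted from the separated molecules, by 3.5 kcal/mol.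

The step leads on to the product. The path closes with a -25.5 kcal/mol reaction energy in electronic energy between the minima at the two ends of the path at ωB97M-V/def2-TZVP//B3LYP-D3(BJ)/def2-SVP in the gas phase. The geometry's own level has a -23.8 kcal/mol reaction energy in electronic energy between the minima at the two ends of the path at B3LYP-D3(BJ)/def2-SVP in the gas phase. The two sides show a -27.8 kcal/mol reaction energy in electronic energy between the separate, relaxed molecules of the two sides at ωB97M-V/def2-TZVP//B3LYP-D3(BJ)/def2-SVP in the gas phase. The blind forecast of -17.0 kcal/mol for the reaction energy in electronic energy between the separate, relaxed molecules of the two sides at ωB97M-V/def2-TZVP//B3LYP-D3(BJ)/def2-SVP in the gas phase came out 10.8 kcal/mol too high.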